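`COCC(=O)[N:2]=[S@@:4](C)[CH2:9][C:8](C)=[CH2:3]`

How high is the barrier for this step, and what happens to that number when the level of theory is changed?

Let us begin with the bonds that have to be made and broken, C3-N2 and C9-S4, in the step `COCC(=O)[N:2]=[S@@:4](C)[CH2:9][C:8](C)=[CH2:3]>>COCC(=O)[N:2]([CH2:3][C:8](C)=[CH2:9])[S:4]C`. Read the two sides against each other. In the reactant, N2 carries the methoxyacetyl group and is doubly bonded to S4, which also holds a methyl group and the allyl chain through C9. C8 bears its own methyl group, and C3 is the methylene end of the double bond. In the product, C3-N2 is the new bond and C9-S4 is lost, while S4 stays on N2 with its methyl group. N2-S4 and C3-C8 drop to single bonds and C8-C9 rises to a double bond, so C9 is now the methylene end. As drawn, from left to right, this step is a [2,3] rearrangement of an allyl sulfilimine to an N-allyl sulfenamide.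

The geometries come from one level: the saddle point and the minima on both sides were optimised at B3LYP-D3(BJ)/def2-SVP, and each other level below is a single point on those structures. That leaves three questions open. How high is the saddle point at the geometry's own level? What do the other levels give for it? And how large is the shift from the one to each of the others? As a convention for all that comes, energies are given in electronic energy at B3LYP-D3(BJ)/def2-SVP in the gas phase and a barrier is counted from the reactant at its lowest located minimum, unless something else is named.

The step faces a 15.8 kcal/mol barrier at B3LYP-D3(BJ)/def2-SVP in the gas phase, in electronic energy, above the reactant at its lowest located minimum. Taking the single points in turn, the calculation gives a 23.3 kcal/mol barrier at M06-2X/def2-TZVP//B3LYP-D3(BJ)/def2-SVP in the gas phase, in electronic energy, above the reactant at its lowest located minimum. The next single point brings a 24.1 kcal/mol barrier at ωB97M-V/def2-TZVP//B3LYP-D3(BJ)/def2-SVP in the gas phase, in electronic energy, above the reactant at its lowest located minimum. The third of them brings a 21.3 kcal/mol barrier at ωB97X-D/def2-SVP//B3LYP-D3(BJ)/def2-SVP in the gas phase, in electronic energy, above the reactant at its lowest located minimum.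

Now the product end of the path. The optimised minima give a reaction energy of -28.7 kcal/mol at B3LYP-D3(BJ)/def2-SVP in the gas phase, in electronic energy, between the reactant and the product, each at its lowest located minimum. The first single point comes to a reaction energy of -23.0 kcal/mol at M06-2X/def2-TZVP//B3LYP-D3(BJ)/def2-SVP in the gas phase, in electronic energy, between the reactant and the product, each at its lowest located minimum. The second comes to a reaction energy of -21.4 kcal/mol at ωB97M-V/def2-TZVP//B3LYP-D3(BJ)/def2-SVP in the gas phase, in electronic energy, between the reactant and the product, each at its lowest located minimum. The third comes to a reaction energy of -31.0 kcal/mol at ωB97X-D/def2-SVP//B3LYP-D3(BJ)/def2-SVP in the gas phase, in electronic energy, between the reactant and the product, each at its lowest located minimum.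

What remains is the shift of each barrier against the geometry's own level, in the same order of levels. Going from B3LYP-D3(BJ)/def2-SVP to M06-2X/def2-TZVP//B3LYP-D3(BJ)/def2-SVP, in electronic energy in the gas phase, raises the barrier, counted from the reactant at its lowest located minimum, by 7.5 kcal/mol. Next, going from B3LYP-D3(BJ)/def2-SVP to ωB97M-V/def2-TZVP//B3LYP-D3(BJ)/def2-SVP, in electronic energy in the gas phase, raises the barrier, counted from the reactant at its lowest located minimum, by 8.3 kcal/mol. And for the third, going from B3LYP-D3(BJ)/def2-SVP to ωB97X-D/def2-SVP//B3LYP-D3(BJ)/def2-SVP, in electronic energy in the gas phase, raises the barrier, counted from the reactant at its lowest located minimum, by 5.5 kcal/mol.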